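`Fc1ccccc1C[C:6]#[CH:5].C[S:2][OH:7]`

Bonds to make and break: C5-H7 forms, C6-S2 forms, O7-H7 breaks. Two bonds form and one breaks. The reaction as drawn is `Fc1ccccc1C[C:6]#[CH:5].C[S:2][OH:7]>>C[S@:2]([C:6](Cc1ccccc1F)=[CH2:5])=[O:7]`.

Reading the left side: C5 and C6 are the two alkyne carbons. C5 is the terminal one and carries its own hydrogen. C6 carries a methylene group, and that methylene links to a benzene ring with a fluorine on the neighbouring ring carbon. In the partner, S2 holds a methyl group and O7, and O7 holds H7.

Reading the right side: S2 still has its methyl group and O7, and C6 is its new neighbour. The former H7 now stands on C5, which has become a methylene end. O7 carries no hydrogen there and is drawn doubly bonded to S2. C5-C6 is drawn triple on the left and double on the right. The benzene ring, its fluorine and the methyl group on S2 appear unchanged on both sides. So H7 moves from O7 to C5, and S2 ends up joined to C6.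

The step drawn here, read from left to right, is a syn addition of a sulfenic acid to an alkyne over five centres, giving the vinyl sulfoxide.

Conventions for these notes come next. The setting, unless another is named: electronic energy, B3LYP-D3(BJ)/def2-SVP, the gas phase; a barrier is measured from the complex of the two partners. Bond orders are Wiberg bond orders in the IAO basis and charges are IAO charges.

Now the path, starting from the reactant end. For H7 and its two partners, and for the pair C6 and S2, look here: the point at 25% of the stretch of the path in which the bonds change has an electronic energy at B3LYP-D3(BJ)/def2-SVP in the gas phase of 10.8 kcal/mol above the complex of the two partners, with 1.77 Å for C5-H7 (bond order 0.11), 2.62 Å for C6-S2 (0.13), 1.00 Å for O7-H7 (0.75).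

Where does the transition state lie on this stretch? The transition state lies at 53% of the stretch of the path in which the bonds change. How high is it? The calculation gives a 16.1 kcal/mol barrier at B3LYP-D3(BJ)/def2-SVP in the gas phase, in electronic energy, above the complex of the two partners. Beside it goes an 18.9 kcal/mol barrier at ωB97M-V/def2-TZVP//B3LYP-D3(BJ)/def2-SVP in the gas phase, in electronic energy, above the complex of the two partners.

How far have the bond changes come at that saddle point? Judged by how far the bond changes have come, the transition state is early. Of the two bonds at H7, which has come further there? At the transition state, O7-H7 and C5-H7 are about equally far along.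

Do O7-H7 and C5-H7 change together or one after the other? Along the path O7-H7 and C5-H7 change together. The path has a single stage.

Where does each of the three drawn bonds reach the midpoint of its change? C6-S2 reaches half of its change at 55% of the stretch of the path in which the bonds change; C5-H7 reaches half of its change at 56% of that stretch; O7-H7 reaches half of its change at 56% of that stretch.

Past the transition state, read C5-H7, C6-S2 and O7-H7 once more: the point at 98% of the stretch of the path in which the bonds change has an electronic energy at B3LYP-D3(BJ)/def2-SVP in the gas phase of 10.9 kcal/mol below the complex of the two partners, with 1.10 Å for C5-H7 (bond order 0.89), 2.00 Å for C6-S2 (0.76), 1.97 Å for O7-H7 (0.05). At 98% of that stretch the path is not yet at its end: the energy there lies 7.2 kcal/mol above the minimum at the product end of the path. The step has a -18.1 kcal/mol reaction energy at B3LYP-D3(BJ)/def2-SVP in the gas phase, in electronic energy, between the minima at the two ends of the path. A basis as small as def2-SVP describes oxidised sulfur poorly. B3LYP-D3(BJ)/def2-SVP puts this step's reaction energy too high: on the same geometries ωB97M-V/def2-TZVP gives -25.5 kcal/mol.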